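What has to happen to the bonds in `C[S@:8](=[O:3])[CH2:2][CH2:9]c1ccccn1>>C[S:8][OH:3].c1ccc([CH:9]=[CH2:2])nc1`, and what does the calculation give for its barrier?

H9-O3 has to form, while H9-C9 and C2-S8 have to break. As drawn, from left to right, this step is a sulfoxide syn elimination. The reactant, `C[S@:8](=[O:3])[CH2:2][CH2:9]c1ccccn1`, is a sulfoxide with a stereocentre at S8. That sulfur carries a methyl group, the oxygen O3 through a double bond, and the methylene carbon C2. C2 is joined to another methylene carbon, C9, and C9 carries a six-membered pyridine ring, attached through the ring carbon next to the ring nitrogen. H9 is one of the two hydrogens on C9, and the atom that receives it is O3, the oxygen on S8. Two molecules come out of the step. In `C[S:8][OH:3]`, a sulfenic acid, S8 bears the methyl group and a single bond to O3, and O3 bears the former H9. In `[CH2:2]=[CH:9]c1ccccn1`, C9-C2 rises to a double bond: C9 bears the ring and one hydrogen, and C2 is now a methylene end.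

Gas phase, electronic energies, barriers from the reactant at its lowest located minimum; the geometries come from B3LYP-D3(BJ)/def2-SVP. The barrier of this step: 21.6 kcal/mol at B3LYP-D3(BJ)/def2-SVP; 28.3 kcal/mol at B3LYP-D3(BJ)/def2-TZVP; the move, +6.7 kcal/mol. Over 65 steps of the class, computed alike, that change has a median of +6.5 kcal/mol; its middle eight tenths run from +5.8 kcal/mol to +7.3 kcal/mol: this step lies inside that span. The barrier at B3LYP-D3(BJ)/def2-TZVP of a next step computed alike is estimated by its barrier at B3LYP-D3(BJ)/def2-SVP with the class's median added, give or take 0.8 kcal/mol: eight of ten or more of the counted steps lay inside. With nothing added this step's barriers at B3LYP-D3(BJ)/def2-SVP and at B3LYP-D3(BJ)/def2-TZVP lie 6.7 kcal/mol apart; adding the median gives 28.1 kcal/mol and leaves 0.2 kcal/mol: within the allowance. This step is itself among the 65 steps counted.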